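`CO[C:6]1=[C:2](Cl)[CH2:9][O:7][C:3](=O)[CH2:1]1>>CO[C:6]([C:2](Cl)=[CH2:9])=[CH2:1].O=[C:3]=[O:7]`

`O=[C:3]1[CH2:1][C:6](c2cccc(F)c2)=[C:2](Cl)[CH2:9][O:7]1>>O=[C:3]=[O:7].Fc1cccc([C:6](=[CH2:1])[C:2](Cl)=[CH2:9])c1`

The pair shown is made of two reactions of a single class: from left to right as drawn, a retro-hetero-Diels-Alder loss of carbon dioxide from a 3,6-dihydro-2-pyranone to a diene each time.

The single change between the two structures is the group on C6: the methoxy member carries a methoxy group there, bonded through its oxygen, and the 3-fluorophenyl member carries a 3-fluorophenyl group, bonded through a carbon of its benzene ring. On the left-hand side of each reaction stands one molecule, a six-membered ring running C6, C1, C3, O7, C9, C2 and back to C6. C3 is the carbonyl carbon, O7 is the ring oxygen, C2 bears chlorine, and C6 and C2 are joined by the ring's double bond. On the right-hand side stand two molecules: carbon dioxide, made up of C3, O7 and the carbonyl oxygen, and an open-chain diene with the carbon skeleton C1, C6, C2, C9. Two bonds break, C1-C3 and C9-O7, and the ring is gone. No pair of atoms unbonded on the left-hand side is bonded on the right-hand side. C1-C6, C2-C9 and O7-C3 each rise to a double bond, and C6-C2 drops to a single bond. The changed group sits on C6 on both sides, directly on an atom whose bonds change. C1, an end of the broken C1-C3 bond, is next to that atom. On the right-hand side C6 is an inner carbon of the diene, and the group belongs to the diene. The fluorine of the 3-fluorophenyl member is bonded to none of the atoms whose bonds change.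

Either member's reaction energy is a difference between the separate, relaxed molecules of the two sides: right-hand side less left-hand side; reactants and products keep the structures optimised at B3LYP-D3(BJ)/def2-SVP, where their harmonic frequencies are computed as well; the level B3LYP-D3(BJ)/def2-SVP and the gas phase are common to the four reaction energies; reaction energies are ranked with their signs, the more negative being the lower, and not ranked at 1.0 kcal/mol or less apart; the conditions behind a free energy are an ideal gas at 1 atm for each molecule, and 298.15 K; two product molecules have more free motion than the one reactant had, and only the free energy counts that gain of entropy.

In electronic energy, -1.4 kcal/mol is computed as the reaction energy of the methoxy member, 3.0 kcal/mol as that of the 3-fluorophenyl member; the two differ by 4.4 kcal/mol, with the methoxy member the lower.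

In free energy the reaction energy of the methoxy member is -15.6 kcal/mol and that of the 3-fluorophenyl member -11.7 kcal/mol; the two differ by 3.9 kcal/mol, with the methoxy member the lower.

The difference, the 3-fluorophenyl member's reaction energy less the methoxy member's, is itself a reaction energy: that of a formal exchange, the 3-fluorophenyl member's reaction run forwards and the methoxy member's run backwards.

The methoxy member's reaction energy shifts by -14.2 kcal/mol between electronic energy and free energy; the 3-fluorophenyl member's shifts by -14.7 kcal/mol; with its sign, the difference is +4.4 kcal/mol before and +3.9 kcal/mol after the change, 0.5 kcal/mol apart.

For 300 pairs from 247 reactions of the class, this change of the kind of energy shifts a reaction energy by 14.4 kcal/mol and the difference within a pair by 0.5 kcal/mol, median sizes; in eight pairs out of ten the difference changes by at most 1.2 kcal/mol; 215 pairs can be ranked in electronic energy, and in free energy the ranking is unchanged in 176, reversed in 1 and lost, as too close, in 38; this pair was itself counted.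

Looking ahead to the next pair of this class, take the difference in free energy to be its value in electronic energy: within 1.2 kcal/mol of that value eight times out of ten; the ranking is kept in 176 of 215 ranked pairs; for a single reaction energy the median shift is 14.4 kcal/mol, two times the difference's 0.5 kcal/mol or more; the accuracy of the harmonic treatment is not what these counts test.

This pair's own difference changes by 0.5 kcal/mol between the two settings, within the rule's 1.2 kcal/mol; and the methoxy member keeps the lower reaction energy from electronic energy to free energy.

How often such an estimate holds was counted on some computed cases of the class; for further cases it may hold less often.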